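Take a look at the reaction as you see it drawn: `C[C:2]1(C)[CH:5]=[CH:7][CH:9]=[C:4](C2CCC2)[S:8]1>>C[C:2](C)=[CH:5]/[CH:7]=[CH:9]\[C:4](C1CCC1)=[S:8]`. What sits at the reacting atoms? C2 is a ring carbon that carries two methyl groups, and its ring neighbours are S8 and C5. C4, the other ring neighbour of S8, carries a cyclobutyl group. C5, C7 and C9 carry one hydrogen each. As drawn, from left to right, this step is a six-electron ring opening of a 2H-thiopyran, in which the bond from sulfur to the saturated ring carbon breaks, to an open-chain thiocarbonyl compound with a cis middle double bond. Which bonds change? You can read them off the drawing. S8-C2 breaks, and the six-membered ring opens. C5-C7 and C9-C4, the two double bonds of the ring, each drop to a single bond. And what is new in the product? S8-C4 rises to a double bond, and S8 now bears C4 alone, as a thiocarbonyl sulfur at one end of the chain. C2-C5 rises to a double bond, and C2 now stands at the other end. C7-C9 rises to a double bond, the cis double bond in the middle. Gas phase, electronic energies, barriers from the reactant at its lowest located minimum; the geometries come from B3LYP-D3(BJ)/def2-SVP. At B3LYP-D3(BJ)/def2-SVP this step's barrier is 23.5 kcal/mol, at ωB97M-V/def2-TZVP 31.7 kcal/mol: a move by +8.2 kcal/mol. In its class 290 steps are computed alike, median move +8.0 kcal/mol; between +7.2 kcal/mol and +8.5 kcal/mol fall eight of ten moves: this step lies inside that span. For a next step computed alike expect the barrier at ωB97M-V/def2-TZVP within 0.8 kcal/mol of its barrier at B3LYP-D3(BJ)/def2-SVP plus the class's median: eight of ten or more of the steps counted came within the allowance. Taken as it is, this step's barrier at B3LYP-D3(BJ)/def2-SVP misses the one at ωB97M-V/def2-TZVP by 8.2 kcal/mol; the class's median added gives a sum of 31.5 kcal/mol, 0.2 kcal/mol away: within the allowance. This step is one of the 290 steps counted.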